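The isopropyl member: `CC(C)c1ccccc1[C:2]1=[CH:7][C:9](=[O:3])[C:1](=[O:5])[O:8]1>>CC(C)c1ccccc1[C:2]([CH:7]=[C:9]=[O:3])=[O:8].[C-:1]#[O+:5]`

The 1,3-dioxolan-2-yl member: `c1ccc([C:2]2=[CH:7][C:9](=[O:3])[C:1](=[O:5])[O:8]2)c(C2OCCO2)c1>>c1ccc([C:2]([CH:7]=[C:9]=[O:3])=[O:8])c(C2OCCO2)c1.[C-:1]#[O+:5]`

As drawn, from left to right, either reaction is a loss of carbon monoxide from a furan-2,3-dione to an alpha-oxoketene.

The two structures differ at one position: a benzene carbon that bears the isopropyl group in the isopropyl member bears a 1,3-dioxolan-2-yl group in the 1,3-dioxolan-2-yl member. The isopropyl group is joined through its central carbon, which carries two methyl groups; the 1,3-dioxolan-2-yl group is joined through the ring carbon between its two oxygen atoms. That benzene carbon is the ortho neighbour of the benzene carbon bonded to C2. The changed group therefore stands on no reacting atom and next to none: it lies further off, with two benzene carbons between it and C2.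

The rest of the drawing is common to both members. Each reactant holds a five-membered ring with one oxygen atom, two adjacent carbonyl groups and one carbon-carbon double bond. The ring runs C2, C7, C9, C1, O8 and back to C2; C7 bears a hydrogen, C9 carries O3 and C1 carries O5. Two bonds break, O8-C1 and C1-C9, and the ring opens. O8-C2 rises to a double bond, C9-C7 rises to a double bond, C1-O5 rises to a triple bond, and C7-C2 drops to a single bond. C1 and O5 stay bonded to each other as carbon monoxide, one of the two products. The other is the alpha-oxoketene, in which C2 bears the benzene ring and O8 and is linked through C7 to the ketene carbon C9.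

Every barrier below is an electronic energy in the gas phase; no lower barrier is named where the two lie within 1.0 kcal/mol; the geometries come from B3LYP-D3(BJ)/def2-SVP for both levels; either member's barrier starts from the reactant at its lowest located minimum.

For the isopropyl member the barrier at M06-2X/def2-TZVP is 28.9 kcal/mol, for the 1,3-dioxolan-2-yl member it is 30.6 kcal/mol: the isopropyl member has the lower barrier, by 1.7 kcal/mol.

At ωB97M-V/def2-TZVP the barrier is 27.6 kcal/mol for the isopropyl member and 29.1 kcal/mol for the 1,3-dioxolan-2-yl member: the isopropyl member has the lower barrier, by 1.5 kcal/mol.

With the change of level the isopropyl member's barrier moves by -1.3 kcal/mol and the 1,3-dioxolan-2-yl member's by -1.5 kcal/mol: the gap (the 1,3-dioxolan-2-yl member's barrier less the isopropyl member's) goes from +1.7 kcal/mol to +1.5 kcal/mol and so moves by 0.2 kcal/mol.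

Taking the counted pairs of the class together, 391 pairs of 284 reactions, 1.2 kcal/mol is the median size of a barrier's move and 0.2 kcal/mol that of a gap's; eight of ten gaps move by 0.6 kcal/mol or less; of the 226 pairs whose gap is called at M06-2X/def2-TZVP, the order at ωB97M-V/def2-TZVP is the same in 213, the reverse in none and too close to call in 13; this pair is one of those counted.

Should a further pair of this class come up, the gap at M06-2X/def2-TZVP carries over to ωB97M-V/def2-TZVP as it is, within 0.6 kcal/mol in eight cases of ten; the barriers themselves move at least twice as far: 1.2 kcal/mol in the median against 0.2 kcal/mol; none of these numbers says how accurate either level is.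

Here the gap moves by 0.2 kcal/mol, which is within the allowance of 0.6 kcal/mol; the isopropyl member has the lower barrier at M06-2X/def2-TZVP and at ωB97M-V/def2-TZVP alike: the order holds.

How often such an estimate holds was counted on some computed cases of the class; for further cases it may hold less often.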